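`N#C/[CH:4]=[CH:2]/[CH:7]=[CH2:9].CC(C)[CH:6]=[O:8]>>CC(C)[C@H:6]1[CH2:9][CH:7]=[CH:2][C@@H:4](C#N)[O:8]1`

`[CH2:9]=[CH:7][CH:2]=[CH2:4].CC(C)[CH:6]=[O:8]>>CC(C)[C@H:6]1[CH2:9][CH:7]=[CH:2][CH2:4][O:8]1`

The pair shown is made of two reactions of a single class: from left to right as drawn, a hetero-Diels-Alder reaction of a diene with a heterodienophile each time.

A single group separates the two drawings: C4 carries a cyano group in the cyano member and a hydrogen atom in its place in the hydrogen member. The left-hand side of each reaction holds two separate molecules. One is an open-chain diene whose carbon atoms run C4, C2, C7, C9, with double bonds between C2 and C4 and between C7 and C9. The other is an aldehyde, its carbonyl formed by C6 and O8, with an isopropyl group on C6. The right-hand side of each reaction holds one molecule, a six-membered ring of O8, C6, C9, C7, C2 and C4. Two bonds form, C9-C6 and C4-O8, and these close the ring. C9-C7, C2-C4 and C6-O8 each drop to a single bond, and C7-C2 rises to a double bond. The changed group stands on C4 on both sides, and so on an atom whose bonds change. On the left-hand side C4 is the end carbon of the diene; on the right-hand side it is the ring carbon bonded to O8.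

The level B3LYP-D3(BJ)/def2-SVP and electronic energy are common to the four reaction energies; lower means more negative or less positive, and a lower member is named only where the two differ by more than 1.0 kcal/mol; one definition serves both members: right-hand side less left-hand side, taken between the separate, relaxed molecules of the two sides; the same structures, those optimised in the gas phase, are used in both media.

The cyano member's reaction energy in the gas phase amounts to -18.3 kcal/mol, the hydrogen member's to -25.9 kcal/mol: the hydrogen member is lower in reaction energy by 7.6 kcal/mol.

In a conductor-like polarizable continuum model of toluene the reaction energy of the cyano member is -16.4 kcal/mol and that of the hydrogen member -24.3 kcal/mol, so that the hydrogen member lies 7.9 kcal/mol lower.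

The hydrogen member's reaction energy less the cyano member's equals the energy of an exchange on paper, in which the hydrogen member's reaction runs forwards and the cyano member's backwards.

The cyano member's reaction energy shifts by +1.9 kcal/mol between the gas phase and the conductor-like model of toluene; the hydrogen member's shifts by +1.6 kcal/mol; that takes the difference from -7.6 kcal/mol to -7.9 kcal/mol: a change of 0.3 kcal/mol.

In this class, where 479 pairs of 470 reactions are counted, 0.3 kcal/mol is the median size of a difference's change, 1.1 kcal/mol that of a reaction energy's shift; in eight pairs out of ten the change is 0.7 kcal/mol or less; of 337 pairs with a lower member in the gas phase, that member is still the lower in the conductor-like model of toluene in 324, the other one in none, and the call is too close in 13; that count includes this pair.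

For one more pair from the class, estimate the difference in the conductor-like model of toluene by the one in the gas phase; eight times out of ten the two lie within 0.7 kcal/mol; the ranking is kept in 324 of 337 ranked pairs; the 0.3 kcal/mol of a difference compares with 1.1 kcal/mol for a reaction energy on its own: at least double; the 0.7 kcal/mol reflects how the differences scatter, not how accurate the continuum model is.

This pair's own difference changes by 0.3 kcal/mol between the two settings, within the rule's 0.7 kcal/mol; in the gas phase as in the conductor-like model of toluene, the lower reaction energy belongs to the hydrogen member.

How often such an estimate holds was counted on some computed cases of the class; for further cases it may hold less often.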